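We begin with the drawing that meets the first glance at the board: `COC(OC)[C@@H]1C[C@H:4]2[N:5]=[N:9][C@:8]1(C)[N:6]=[N:2]2>>COC(OC)[C@@H]1C[CH:4]=[N:5][N:9]=[C:8]1C.[N:2]#[N:6]`. As drawn, from left to right, this step is a retro-Diels-Alder loss of dinitrogen from the bicyclic adduct of an azine and an alkene.

The forecaster thought at once of dinitrogen as an exceptionally stable fragment to lose. Let us read the drawing slowly before we follow that thought. C4 and C8 are the bridgeheads, and three bridges join them. One is the azo unit N5-N9, one is the azo unit N6-N2, and the third is a two-carbon bridge. That third bridge has a methylene next to C4 and, next to C8, a ring carbon that bears the acetal group. C8 also carries a methyl group. Two bonds break, C8-N6 and N2-C4. Then C8-N9 and C4-N5 each rise to a double bond, N5-N9 drops to a single bond, and N6-N2 departs as dinitrogen. What stays behind is `COC(OC)[C@@H]1CC=NN=C1C`, a six-membered ring, beside `N#N`.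

Now the rest of the forecaster's reasoning. The forecaster reasoned that the conjugated ring should add to the driving force. It argued that opening the bicyclic cage should add to it as well. The forecaster concluded that so large a driving force would give an early transition state. The forecaster reasoned that two bridgeheads tied to one azo unit should let go in near unison. The methyl group on C8 should help that carbon carry developing positive or radical character, so C8-N6 was expected to come out slightly longer than N2-C4. For the barrier, the forecaster reasoned that losing dinitrogen to a conjugated product should be easy. It also reasoned that the azine ring should stabilize the product only moderately, and it guessed a barrier from those two thoughts.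

Now we go to the calculation and take the energies. What follows is electronic energy with zero-point energy at ωB97M-V/def2-TZVP on geometries from B3LYP-D3(BJ)/def2-SVP in the gas phase wherever nothing else is named, with each barrier counted from the reactant at its lowest located minimum. We start with the two ends of the step, where the calculation gives a reaction energy of -40.9 kcal/mol in electronic energy with zero-point energy between the separate, relaxed molecules of the two sides at ωB97M-V/def2-TZVP//B3LYP-D3(BJ)/def2-SVP in the gas phase. For the climb to the transition state we have a barrier in electronic energy with zero-point energy above the reactant at its lowest located minimum at ωB97M-V/def2-TZVP//B3LYP-D3(BJ)/def2-SVP in the gas phase that comes to 11.8 kcal/mol. The blind forecast of 24.0 kcal/mol for the barrier in electronic energy with zero-point energy above the reactant at its lowest located minimum at ωB97M-V/def2-TZVP//B3LYP-D3(BJ)/def2-SVP in the gas phase was 12.2 kcal/mol too high.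

Next we look at the geometry of that point on the path, which carries a single imaginary frequency of 536i cm-1. We take the two carbon-nitrogen bonds one at a time. At the bridgehead with the methyl group we read C8-N6 measuring 1.48 Å at the reactant end of the path and C8-N6 measuring 1.83 Å at the transition state. The forecast of 2.12 Å for C8-N6 was 0.29 Å too long. On the methylene side of the ring we read N2-C4 measuring 1.47 Å at the reactant end of the path and N2-C4 measuring 1.80 Å at the transition state. The forecast of 2.08 Å for N2-C4 was 0.28 Å too long.

We now move from lengths to a second measure. The bond orders are of Wiberg's kind, in the IAO basis and the charges are IAO charges, at B3LYP-D3(BJ)/def2-SVP. The transition state has C8-N6 with a bond order of 0.54 at the transition state and N2-C4 with a bond order of 0.57. Around the remaining ring atoms the optimised structure has C8-N9 with a bond order of 1.26, C4-N5 with a bond order of 1.28 and N5-N9 with a bond order of 1.54. The departing pair of nitrogens shows N6-N2 with a bond order of 2.34. The path runs in one stage, and along the path C8-N6 and N2-C4 change together. C8-N6 makes up 47% of the stretching of the two breaking bonds in the imaginary mode, and N2-C4 makes up 53% of the stretching of the two breaking bonds in the imaginary mode. The two breaking bonds show a synchronicity of 0.97 at the transition state. How far have they come? C8-N6 stands at 44% of its change in bond order at the transition state, and N2-C4 stands at 42% of its change in bond order. The two breaking bonds have made 43% of their change in bond order on average. That brings us to the look of the transition state: the blind forecast that the transition state would be early does not hold: this is a central transition state.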